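Look at the reactant with me, `C1[C@H]2O[C@H]2[CH2:3][O:1]1`. You see two fused rings: a ring of five atoms that holds the ether oxygen O1, and a ring of three atoms, an epoxide, that shares a carbon-carbon edge with it. C3 is a methylene carbon. On one side it is bonded to O1, on the other to one of the epoxide carbons, and it carries the two hydrogens H3a and H3b.

What happens to it? Read the whole step, `C1[C@H]2O[C@H]2[CH2:3][O:1]1>>C1[C@H]2O[C@H]2[C-:3]=[O+:1]1.[H][H]`. Both hydrogens leave the same carbon: C3-H3b breaks, C3-H3a breaks, and H3b-H3a forms, so that dihydrogen, `[H][H]`, departs. What remains is `[C-:3]1=[O+:1]C[C@H]2O[C@@H]12`, drawn with a negative formal charge on C3, a positive one on O1, and C3-O1 rises to a double bond. The epoxide and the other methylene group are drawn the same on both sides.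

Which atoms take part at the saddle point? C3, H3a and H3b, and there they form a ring of three atoms.

Now you need energies, and with them a convention: unless something else is named, an energy here is an electronic energy at B3LYP-D3(BJ)/def2-SVP in the gas phase, and a barrier is counted from the minimum at the reactant end of the path. That is also where the saddle point and the minima on both sides of it were optimised; every other level is a single point on those geometries.

How high is the climb for pulling two hydrogens off one carbon? The calculation gives a barrier of 85.6 kcal/mol in electronic energy above the minimum at the reactant end of the path at B3LYP-D3(BJ)/def2-SVP in the gas phase. And where does the path end? It ends with a reaction energy of 77.4 kcal/mol in electronic energy between the minima at the two ends of the path at B3LYP-D3(BJ)/def2-SVP in the gas phase.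

How much does the number move when the level changes? Begin with the same functional and basis set, with the dispersion term taken away. The calculation then gives a barrier of 86.2 kcal/mol in electronic energy above the minimum at the reactant end of the path at B3LYP/def2-SVP//B3LYP-D3(BJ)/def2-SVP in the gas phase. You can read the effect directly: at B3LYP-D3(BJ)/def2-SVP, in electronic energy, the D3(BJ) dispersion term moves the barrier, counted from the minimum at the reactant end of the path, by 0.6 kcal/mol, which counts as about the same.

Next, change both functional and basis set. The calculation gives a barrier of 92.4 kcal/mol in electronic energy above the minimum at the reactant end of the path at M06-2X/def2-TZVP//B3LYP-D3(BJ)/def2-SVP in the gas phase, along with a reaction energy of 77.1 kcal/mol in electronic energy between the minima at the two ends of the path at M06-2X/def2-TZVP//B3LYP-D3(BJ)/def2-SVP in the gas phase. Against the geometry's own level, going from B3LYP-D3(BJ)/def2-SVP to M06-2X/def2-TZVP//B3LYP-D3(BJ)/def2-SVP, in electronic energy in the gas phase, raises the barrier, counted from the minimum at the reactant end of the path, by 6.8 kcal/mol.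

One functional is left, in that same basis set. Here the calculation gives a barrier of 89.7 kcal/mol in electronic energy above the minimum at the reactant end of the path at ωB97M-V/def2-TZVP//B3LYP-D3(BJ)/def2-SVP in the gas phase, and for the two ends of the path a reaction energy of 75.3 kcal/mol in electronic energy between the minima at the two ends of the path at ωB97M-V/def2-TZVP//B3LYP-D3(BJ)/def2-SVP in the gas phase. As for the shift, going from B3LYP-D3(BJ)/def2-SVP to ωB97M-V/def2-TZVP//B3LYP-D3(BJ)/def2-SVP, in electronic energy in the gas phase, raises the barrier, counted from the minimum at the reactant end of the path, by 4.1 kcal/mol.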